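A: Take the reactant as drawn, `C/[C:9](O)=[C:6](/O)[O:8][C:2]#N`. C9 bears a methyl group and a hydroxyl group and is double-bonded to C6. C6 bears a hydroxyl group and O8. O8 bears the cyano carbon C2.

B: And the product?

A: `C[C:9](O)([C:2]#N)[C:6](O)=[O:8]`. There the cyano group sits on C9, beside the methyl and the hydroxyl group, and C6 is the carbon of a carboxylic acid group.

B: Which bonds change between the two drawings?

A: C2-O8 breaks and C9-C2 forms. C9-C6 drops to a single bond. C6-O8 rises to a double bond. The reacting atoms C2, O8, C6 and C9 form a ring of four atoms at the transition state.

B: What would one expect from the structures alone?

A: A forecaster who saw only the structures reasoned that cyanide should be a good leaving fragment, which is probably mistaken here: in a cyanate ester the cyano carbon is electrophilic, and it is the oxygen side that tends to leave. It reasoned that the two hydroxyl groups should push electron density into the alkene. The forecaster concluded that the cleavage at oxygen would be the further along of the two changes. It expected the old bond to be stretched beyond a normal single bond, and it expected the new contact to be the longer of the two distances.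

B: And the height of the barrier?

A: The forecaster thought that a shift over a four-membered frame should be costly in itself. It also expected the acid group of the product to make the step release a great deal of energy, and it guessed a barrier that weighs the one against the other.

B: Then the saddle point. How long are the two bonds?

A: The calculation gives lengths of 1.50 Å for C2-O8 and 1.94 Å for C9-C2 at the transition state. On the breaking bond: the forecast of 2.00 Å for C2-O8 came out 0.50 Å too long. On the forming bond: the forecast of 2.20 Å for C9-C2 came out 0.26 Å too long.

B: Lengths alone say nothing on shares of change. What do the bond orders mean here?

A: A word on definitions: the charges are IAO charges and the bond orders are of Wiberg's kind, in the IAO basis, at B3LYP-D3(BJ)/def2-SVP on the data set's geometries. The calculation gives a C2-O8 bond order of 0.75 at the transition state and a C9-C2 bond order of 0.42.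

B: How far has each come?

A: In shares: C2-O8 stands at 32% of its change in bond order, and C9-C2 stands at 42% of its change in bond order. On the two changing bonds: the blind forecast that C2-O8 would be further along than C9-C2 at the transition state has the numbers leaning against it: they put C9-C2 ahead, though not by enough on every measure for a firm call.

B: What of the two bonds of the frame?

A: The calculation gives a C9-C6 bond order of 1.19 at the transition state and a C6-O8 bond order of 1.20.

B: The forecaster spoke of a cyanide leaving. What charges does the migrating carbon and its neighbour carry?

A: The calculation finds a charge of 0.18 e on C2 and a charge of -0.32 e on O8.

B: Which side does the saddle point look like?

A: Over both bonds, on average the two forming and breaking bonds stand at 37% of their change in bond order. By the calculation, the transition state is early.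

B: Now the energies. By what convention?

A: Throughout, energies are given in electronic energy at B3LYP-D3/TZVP in the gas phase, unless something else is named, and a barrier is counted from the reactant as the data set optimised it on its own. The RGD1 data set gives the energies, at B3LYP-D3/TZVP; ours, on the set's geometries, are the bond orders and charges, at B3LYP-D3(BJ)/def2-SVP; the set assigned the saddle point to this reaction with a trained classifier, and it reports no path followed from it at a DFT level. The data set lists this step in the opposite direction: the side told here as the reactant is the one that it lists as the product, and the barrier told here is counted from the data set's own energies of the saddle point and of that side.

B: How high is the barrier?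

A: The calculation gives a barrier in electronic energy at B3LYP-D3/TZVP in the gas phase (above the reactant as the data set optimised it on its own) that comes to 51.2 kcal/mol. On the barrier: the blind forecast of 33.0 kcal/mol for the barrier in electronic energy at B3LYP-D3/TZVP in the gas phase (above the reactant as the data set optimised it on its own) came out 18.2 kcal/mol too low.

B: How do the two sides compare?

A: The calculation gives a -41.2 kcal/mol reaction energy in electronic energy at B3LYP-D3/TZVP in the gas phase (between the molecules of the two sides, each as the data set optimised it on its own).

B: And the way back?

A: For the back reaction the calculation gives a 92.4 kcal/mol reverse barrier in electronic energy at B3LYP-D3/TZVP in the gas phase (above the product as the data set optimised it on its own).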